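Start with the groups around the reacting atoms in `COC(=O)[N:3]=[N+:2]=[N-:1].O=[N+]([O-])[CH:9]=[CH2:4]>>COC(=O)[N:3]1[N:2]=[N:1][CH2:4][C@@H:9]1[N+](=O)[O-]`. On the left, N3 of the azide carries a methoxycarbonyl group, and the chain runs on through N2 to the terminal N1, which bears nothing else. In the alkene, C9 carries a nitro group and one hydrogen, while C4 is a bare methylene end. On the right, the nitro group still stands on C9 and the methoxycarbonyl group still stands on N3, and these two atoms are now joined by the new bond N3-C9.

Which bonds change in the drawing? Two bonds form, N3-C9 and N1-C4, and they close a five-membered ring of N3, N2, N1, C4 and C9. N3-N2 drops to a single bond, and C9-C4 drops to a single bond. The step drawn here, read from left to right, is a 1,3-dipolar cycloaddition of an azide to an alkene.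

Where do the structures of this step come from? The saddle point and the minima on both sides were optimised at B3LYP-D3(BJ)/def2-SVP, and B3LYP/6-31G(d) and M06-2X/6-31G(d) enter as single points on those structures. That leaves three questions open. How high is the barrier at the level of the optimisation? What do the two single points give? How far does each of them stand from the level of the optimisation?

The setting, unless another is named: electronic energy, B3LYP-D3(BJ)/def2-SVP, the gas phase, with a barrier measured from the separated molecules. For this step, the calculation finds a barrier of 13.3 kcal/mol above the separated molecules, in electronic energy at B3LYP-D3(BJ)/def2-SVP in the gas phase.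

What do the single points give for the barrier? One of them brings a barrier of 19.4 kcal/mol above the separated molecules, in electronic energy at B3LYP/6-31G(d)//B3LYP-D3(BJ)/def2-SVP in the gas phase. The other brings a barrier of 16.6 kcal/mol above the separated molecules, in electronic energy at M06-2X/6-31G(d)//B3LYP-D3(BJ)/def2-SVP in the gas phase.

How do the two sides of the step stand against each other? At the level of the optimisation, the closed ring comes with a reaction energy that comes to -29.7 kcal/mol between the separate, relaxed molecules of the two sides, in electronic energy at B3LYP-D3(BJ)/def2-SVP in the gas phase. The first single point brings a reaction energy that comes to -24.9 kcal/mol between the separate, relaxed molecules of the two sides, in electronic energy at B3LYP/6-31G(d)//B3LYP-D3(BJ)/def2-SVP in the gas phase. The second brings a reaction energy that comes to -36.3 kcal/mol between the separate, relaxed molecules of the two sides, in electronic energy at M06-2X/6-31G(d)//B3LYP-D3(BJ)/def2-SVP in the gas phase.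

What remains is the size of each shift in the barrier of this one saddle point. Going from B3LYP-D3(BJ)/def2-SVP to B3LYP/6-31G(d)//B3LYP-D3(BJ)/def2-SVP, in electronic energy in the gas phase, raises the barrier, counted from the separated molecules, by 6.1 kcal/mol. For the second single point, going from B3LYP-D3(BJ)/def2-SVP to M06-2X/6-31G(d)//B3LYP-D3(BJ)/def2-SVP, in electronic energy in the gas phase, raises the barrier, counted from the separated molecules, by 3.3 kcal/mol.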